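`CC(=O)[C:2]#[N+:7][O-:3].c1csc([C:9]#[CH:8])c1`

The ring of atoms in which the bonds change has five members, C2, N7, O3, C8 and C9, and they stand labelled in this reaction: `CC(=O)[C:2]#[N+:7][O-:3].c1csc([C:9]#[CH:8])c1>>CC(=O)[c:2]1[n:7][o:3][c:9](-c2cccs2)[cH:8]1`. Two small molecules go in. One holds a chain of three atoms: C2 is triple-bonded to N7, N7 carries a positive charge, and O3, singly bonded to N7, carries a negative charge. An acetyl group sits on C2, attached through its carbonyl carbon. The other molecule is an alkyne: C8, at the end of the triple bond, carries a hydrogen, and C9 carries a thiophene ring, attached through a ring carbon next to the sulfur. No bond breaks in the drawing; the alkyne adds across both ends of the three-atom chain. C2-C8 forms, joining the carbon with the acetyl group to the carbon with the hydrogen, and O3-C9 forms, joining the oxygen to the carbon with the thiophene ring. The product is an isoxazole, with a new five-membered ring of three carbons, a nitrogen and an oxygen. Both triple bonds of the starting molecules are gone from it.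

The numbers of 42 reactions of our own computing, each, as drawn, a 1,3-dipolar cycloaddition of a nitrile oxide to an alkyne, stand together on a card (a summary in numbers, counted over reactions of one class) of this reaction's class; without exception they pair a nitrile oxide with a terminal alkyne; the card takes, of each reaction, the path that bonds the substituted carbon of the alkyne to the oxygen end of the dipole. Electronic energies throughout, at ωB97M-V/def2-TZVP//B3LYP-D3(BJ)/def2-SVP in the gas phase; barriers are measured from the separated molecules. From 8.6 kcal/mol to 14.7 kcal/mol run the middle eight tenths of the card's barriers; the median of all is 11.2 kcal/mol. For a member left out, the estimate by the others' median lies 2.3 kcal/mol from its calculated barrier on the mean; it comes within two kcal/mol for 50% of the members. Left out in its turn, this reaction is given 11.1 kcal/mol. For this reaction the calculation gives a barrier of 11.5 kcal/mol. The range of eight in ten of the card's barriers has this one inside it. The estimate missed by 0.4 kcal/mol, too low; that is smaller than the card's mean error of 2.3 kcal/mol. At the saddle point, C2-C8 spans 2.10 Å to 2.21 Å over the card's middle eight tenths, is estimated at 2.16 Å and calculated at 2.09 Å; O3-C9 spans 2.39 Å to 3.02 Å over the card's middle eight tenths, is estimated at 2.68 Å and calculated at 3.24 Å.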